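Two bonds have to be made in `CS(=O)(=O)[C:7]([CH:2]=[CH2:8])=[CH2:9].C/[CH:3]=[CH:5]\[N+](=O)[O-]>>CS(=O)(=O)[C:7]1=[CH:2][CH2:8][C@H:3](C)[C@H:5]([N+](=O)[O-])[CH2:9]1`: C8-C3 and C9-C5. As drawn, no bond has to break, but the double bonds must move. C3-C5 drops to a single bond, C8-C2 drops to a single bond and C7-C9 drops to a single bond, while C2-C7 rises to a double bond. The chain of C9, C7, C2 and C8 joins up with C3 and C5, so a six-membered ring closes. The methylsulfonyl group stays on C7, the methyl group on C3 and the nitro group on C5. The saddle point here has the exo shape, with nitro as the reference group. As drawn, from left to right, this step is a Diels-Alder reaction.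

Before I plan around a barrier, I want to know which barrier I am holding. How high is the climb to this one saddle point? How far does the number move with the kind of energy? And how far does it move with the level of theory, on unchanged geometries?

Unless something else is named, barriers are counted from the separated molecules and given in electronic energy, in the gas phase, at ωB97M-V/def2-TZVP//B3LYP-D3(BJ)/def2-SVP. The step then costs a 16.3 kcal/mol barrier at ωB97M-V/def2-TZVP//B3LYP-D3(BJ)/def2-SVP in the gas phase, in electronic energy, above the separated molecules.

Next comes the zero-point term, and with it the calculation has an 18.0 kcal/mol barrier at ωB97M-V/def2-TZVP//B3LYP-D3(BJ)/def2-SVP in the gas phase, in electronic energy with zero-point energy, above the separated molecules. On the geometry's own level, going from electronic energy to electronic energy with zero-point energy at B3LYP-D3(BJ)/def2-SVP in the gas phase raises the barrier, counted from the separated molecules, by 1.7 kcal/mol. Enthalpy is the next kind along, and for it the step shows a 17.3 kcal/mol barrier at ωB97M-V/def2-TZVP//B3LYP-D3(BJ)/def2-SVP in the gas phase, in enthalpy, above the separated molecules. Free energy comes after that, with a 31.2 kcal/mol barrier at ωB97M-V/def2-TZVP//B3LYP-D3(BJ)/def2-SVP in the gas phase, in free energy (harmonic, 1 atm), above the separated molecules. Back on the geometry's own level, going from electronic energy to free energy (harmonic, 1 atm) at B3LYP-D3(BJ)/def2-SVP in the gas phase raises the barrier, counted from the separated molecules, by 14.9 kcal/mol. The treatment of the low modes is the next switch, and the calculation then has a 32.0 kcal/mol barrier at ωB97M-V/def2-TZVP//B3LYP-D3(BJ)/def2-SVP in the gas phase, in free energy (low modes after Grimme, 1 atm), above the separated molecules.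

A standard state is the agreed concentration at which every dissolved species is taken to stand when its free energy is quoted. Moved to that footing, the harmonic free energy appears as a 29.3 kcal/mol barrier at ωB97M-V/def2-TZVP//B3LYP-D3(BJ)/def2-SVP in the gas phase, in free energy (harmonic, 1 M), above the separated molecules. The low-mode version appears as a 30.1 kcal/mol barrier at ωB97M-V/def2-TZVP//B3LYP-D3(BJ)/def2-SVP in the gas phase, in free energy (low modes after Grimme, 1 M), above the separated molecules.

Now keep the structures and change only the method. Keeping the structures of the saddle point and of the minima on both sides as B3LYP-D3(BJ)/def2-SVP gave them, the barrier in electronic energy above the separated molecules in the gas phase is 10.1 kcal/mol at B3LYP-D3(BJ)/def2-SVP, 19.2 kcal/mol at B3LYP/6-31G(d), 14.3 kcal/mol at ωB97X-D/def2-SVP and 16.3 kcal/mol at ωB97M-V/def2-TZVP. Against the geometry's own level, from B3LYP-D3(BJ)/def2-SVP to B3LYP/6-31G(d)//B3LYP-D3(BJ)/def2-SVP the barrier, counted from the separated molecules, rises by 9.1 kcal/mol; both barriers are in electronic energy in the gas phase. On the same comparison, from B3LYP-D3(BJ)/def2-SVP to ωB97X-D/def2-SVP//B3LYP-D3(BJ)/def2-SVP the barrier, counted from the separated molecules, rises by 4.2 kcal/mol; both barriers are in electronic energy in the gas phase.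

Where does the step lead? The step ends at a -41.5 kcal/mol reaction energy at B3LYP-D3(BJ)/def2-SVP in the gas phase, in electronic energy, between the minima at the two ends of the path. The calculation closes with a -47.1 kcal/mol reaction energy at ωB97M-V/def2-TZVP//B3LYP-D3(BJ)/def2-SVP in the gas phase, in electronic energy, between the minima at the two ends of the path.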